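`Br[C:7]#[N+:6][O-:9].O=C1CCC[CH:1]=[C:8]1F`

What has to be made, and what has to give way? On path 1 the bonds C7-C1 and O9-C8 form; on path 2 the partners are exchanged, and C7-C8 and O9-C1 form. Both paths start from two molecules: `Br[C:7]#[N+:6][O-:9]`, a chain of three atoms that carries bromine on C7 and a formally negative O9 at the other end, and `O=C1CCC[CH:1]=[C:8]1F`, a six-membered ring ketone. C8 of that ring bears fluorine and stands next to the carbonyl carbon. C1 bears hydrogen and stands next to a methylene group.

In the drawn structures the triple bond C7-N6 drops to a double bond on either path. The double bond between C1 and C8 drops to a single bond as well. Path 1 reads `Br[C:7]#[N+:6][O-:9].O=C1CCC[CH:1]=[C:8]1F>>O=C1CCC[C@@H:1]2[C:7](Br)=[N:6][O:9][C@:8]12F` and leaves O9 on the carbon that holds fluorine. Path 2 ends in `O=C1CCC[C@H:1]2[O:9][N:6]=[C:7](Br)[C@@:8]12F`, where C7 sits on that carbon. At each transition state the reacting atoms form a ring of five atoms.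

A sceptic needs several things before saying anything about this fork. How close have the ends of the chain come to the ring carbons at each saddle point? How far have the new bonds developed there? How high is each barrier from the common zero, and how far apart are the two? What does each product side come to in energy?

Distances are the place to begin. The optimised saddle point of path 1 has 2.21 Å for C7-C1 and 2.50 Å for O9-C8 at the transition state of path 1. For the rival, the corresponding structure has 2.26 Å for C7-C8 and 2.25 Å for O9-C1 at the transition state of path 2.

A distance alone says nothing on bonding, and a bonding measure needs a definition: bond orders are Wiberg bond orders in the IAO basis, at B3LYP-D3(BJ)/def2-SVP. By that measure, C7-C1 has covered 28% of the way to its product bond order at the transition state of path 1, and O9-C8 has covered 14% of the way to its product bond order. Turning to the other orientation, C7-C8 has covered 26% of the way to its product bond order at the transition state of path 2, and O9-C1 has covered 27% of the way to its product bond order. Where on the way from reactants to product do these saddle points lie? In the calculation, the transition state is early in both paths.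

Now the heights, which need a convention: unless something else is named, an energy here is an electronic energy at ωB97M-V/def2-TZVP on geometries from B3LYP-D3(BJ)/def2-SVP in the gas phase, and a barrier is counted from the separated molecules. From the common zero, the barrier in electronic energy above the separated molecules at ωB97M-V/def2-TZVP//B3LYP-D3(BJ)/def2-SVP in the gas phase on path 2, 9.8 kcal/mol, and that on path 1, 9.8 kcal/mol, are about the same. What is the gap between them? Computed, the barrier in electronic energy above the separated molecules at ωB97M-V/def2-TZVP//B3LYP-D3(BJ)/def2-SVP in the gas phase of path 1 and that of path 2 lie 0.0 kcal/mol apart, which counts as about the same. As for a verdict, path 2 and path 1 lie too close to name a winner.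

What remains to set the two orientations apart? One question concerns the product sides. There, the reaction energy in electronic energy between the separate, relaxed molecules of the two sides at ωB97M-V/def2-TZVP//B3LYP-D3(BJ)/def2-SVP in the gas phase on path 1, -59.6 kcal/mol, is lower than that on path 2, -52.3 kcal/mol.

The last question is what the barriers look like at the level that supplied the geometries. On that point, the barrier in electronic energy above the separated molecules at B3LYP-D3(BJ)/def2-SVP in the gas phase on path 2, 5.5 kcal/mol, is higher than that on path 1, 4.2 kcal/mol.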